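The bonds to be made and broken are read off `[N-:4]=[N+:3]=[O:7].CC(=O)O[C:6]1=[CH:8]CCC1>>CC(=O)O[C@:6]12CCC[C@H:8]1[N:4]=[N:3][O:7]2`. As drawn, from left to right, this step is a 1,3-dipolar cycloaddition of nitrous oxide to an alkene. Two bonds form, O7-C6 and N4-C8. No atom leaves either molecule. O7-N3 drops to a single bond, and C6-C8 drops to a single bond. Nitrous oxide is a chain of three atoms as drawn: N4 at one end with the formal negative charge, N3 in the middle with the formal positive charge, and O7 at the other end. The alkene partner is an enol acetate built on a five-membered carbon ring, with C6 and C8 as its alkene carbons. C6 carries the acetate oxygen and C8 carries one hydrogen. The oxygen end of nitrous oxide joins the carbon with the acetate oxygen, and the nitrogen end joins the carbon with the hydrogen. The product has a new five-membered ring of C6, O7, N3, N4 and C8, fused to the carbon ring along C6-C8. C6 now bears two oxygens, and C8 bears its hydrogen and N4. Both carbons are drawn as defined stereocentres, and the product carries no formal charges. Gas phase, electronic energies, barriers from the separated molecules; the geometries come from B3LYP-D3(BJ)/def2-SVP. This step's barrier reads 28.7 kcal/mol at M06-2X/def2-TZVP and 25.8 kcal/mol at ωB97M-V/def2-TZVP, a move by -2.9 kcal/mol. Eight of ten of the 79 steps of its class computed alike show a move between -3.5 kcal/mol and -2.7 kcal/mol, with a median of -3.1 kcal/mol: this step lies inside that span. For a next step computed alike expect the barrier at ωB97M-V/def2-TZVP within 0.4 kcal/mol of its barrier at M06-2X/def2-TZVP plus the class's median: in the class itself that held for eight of ten or more of the steps. On this step itself the barrier at M06-2X/def2-TZVP lies 2.9 kcal/mol from the one at ωB97M-V/def2-TZVP; the median added brings it to 25.6 kcal/mol, 0.2 kcal/mol away: within the allowance. The 79 steps counted include this step.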